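In `C/[N:3]=[CH:5]\O`, N3 carries a methyl group and is double-bonded to C5, which bears a hydroxyl group. In `C=[CH:7][N:4](C)C`, N4 carries two methyl groups and is bonded to C7, the inner carbon of a vinyl group with a methylene end. The product as drawn is `C=[CH:7][N:3](C)[CH:5](O)[N:4](C)C`: C5 holds the hydroxyl group, N3 and N4, and the vinyl group stands on N3, which keeps its methyl group. Two bonds form, N4-C5 and C7-N3, and N4-C7 breaks, so the vinyl group passes from N4 to N3. C5-N3 drops to a single bond. At the saddle point the reacting atoms N3, C5, N4 and C7 form a ring of four atoms. The saddle point and the minima on both sides were optimised at B3LYP-D3(BJ)/def2-SVP, and each further level here is a single point on those geometries. How high is this step, and how far does the number differ from level to level? Unless something else is named, an energy here is an electronic energy at B3LYP-D3(BJ)/def2-SVP in the gas phase, and a barrier is counted from the separated molecules. The calculation gives the step a 51.5 kcal/mol barrier in electronic energy above the separated molecules at B3LYP-D3(BJ)/def2-SVP in the gas phase. A second level comes next. What barrier belongs to it? On the same geometries the step carries a 59.9 kcal/mol barrier in electronic energy above the separated molecules at B3LYP/def2-SVP//B3LYP-D3(BJ)/def2-SVP in the gas phase. Going from B3LYP-D3(BJ)/def2-SVP to B3LYP/def2-SVP//B3LYP-D3(BJ)/def2-SVP, in electronic energy in the gas phase, raises the barrier, counted from the separated molecules, by 8.4 kcal/mol. A third level remains. What barrier belongs to this one? On those geometries the step has a 50.1 kcal/mol barrier in electronic energy above the separated molecules at ωB97M-V/def2-TZVP//B3LYP-D3(BJ)/def2-SVP in the gas phase. Going from B3LYP-D3(BJ)/def2-SVP to ωB97M-V/def2-TZVP//B3LYP-D3(BJ)/def2-SVP, in electronic energy in the gas phase, lowers the barrier, counted from the separated molecules, by 1.4 kcal/mol.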